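`CO[C:5]1=[CH:4][CH:7]=[CH:10][CH2:9][S:8](=O)(=O)[CH2:3]1>>CO[C:5](/[CH:4]=[CH:7]\[CH:10]=[CH2:9])=[CH2:3].O=[S:8]=O`

`C[C:5]1=[CH:4][CH:7]=[CH:10][CH2:9][S:8](=O)(=O)[CH2:3]1>>C[C:5](/[CH:4]=[CH:7]\[CH:10]=[CH2:9])=[CH2:3].O=[S:8]=O`

Read from left to right, both reactions drawn here are of one class: each is a cheletropic loss of sulfur dioxide from a 2,7-dihydrothiepine 1,1-dioxide to a hexa-1,3,5-triene whose middle double bond is cis along the chain.

Both reactions start from the same seven-membered ring, which runs S8, C3, C5, C4, C7, C10, C9 and back to S8, with two oxygens on the sulfur. The sulfur sits between two methylene carbons, C3 and C9, and the ring double bonds are C4-C5 and C10-C7. In the methoxy member and the methyl member alike, C9-S8 breaks and C3-S8 breaks, and no new bond joins two atoms that were apart. The six ring carbons stay linked as one chain. Along that chain, C4-C5 and C10-C7 each drop to a single bond, while C5-C3, C7-C4 and C9-C10 each rise to a double bond. The one change is the group on C5: the methoxy member has a methoxy group there, joined through its oxygen, and the methyl member has a methyl group. C5 is bonded to C3, which places the group next to one of the two carbons that part from sulfur. C4, C7 and C10 lie between C5 and C9. The group's own bond to C5 stays as drawn. Each reaction gives sulfur dioxide and an open-chain triene with C3 and C9 as its methylene ends.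

A barrier means, for both members, the height above the reactant at its lowest located minimum; all barriers here come from one level, B3LYP-D3(BJ)/def2-SVP, in the gas phase; one set of geometries, from B3LYP-D3(BJ)/def2-SVP, serves both kinds of energy, and the harmonic frequencies come from there too; two barriers that lie 1.0 kcal/mol or less apart count as too close to call; the zero-point-corrected energy is the electronic energy plus the zero-point energy of the harmonic vibrations.

In electronic energy one finds a barrier of 17.4 kcal/mol for the methoxy member and of 20.0 kcal/mol for the methyl member; the methoxy member's is the lower by 2.6 kcal/mol.

In the zero-point-corrected energy the calculation gives 15.2 kcal/mol for the methoxy member and 17.5 kcal/mol for the methyl member; between the two lies a gap of 2.3 kcal/mol, the methoxy member being the lower.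

The barriers move by -2.2 kcal/mol for the methoxy member and by -2.5 kcal/mol for the methyl member between electronic energy and the zero-point-corrected energy; the methyl member's barrier less the methoxy member's makes a gap of +2.6 kcal/mol before the change and of +2.3 kcal/mol after, a move of 0.3 kcal/mol.

For the 128 pairs counted in this class, which 92 reactions make up, a single barrier moves by a median of 2.8 kcal/mol, the gap of a pair by a median of 0.1 kcal/mol, signs left aside; eight of ten gaps keep within 0.2 kcal/mol; counted over the 67 pairs whose gap is called in electronic energy: the same order in the zero-point-corrected energy in 62, the other order in none, too close to call in 5; this pair is one of those counted.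

If a further pair of this class is in question, take the gap in electronic energy as the estimate of the gap in the zero-point-corrected energy, usually to within 0.2 kcal/mol; a barrier by itself moves by 2.8 kcal/mol in the median, at least twice as far as a gap (0.1 kcal/mol); what is counted is how the change of the kind of energy carries through a pair, not the error of the harmonic treatment.

The gap of this pair moves by 0.3 kcal/mol, which lies beyond the 0.2 kcal/mol of eight in ten; the pair's order holds: the methoxy member has the lower barrier in electronic energy and in the zero-point-corrected energy.

How often such an estimate holds was counted on some computed cases of the class; for further cases it may hold less often.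

Outside that comparison, on the same geometries, the more reliable ωB97M-V/def2-TZVP gives electronic barriers of 34.6 kcal/mol for the methoxy member and 37.4 kcal/mol for the methyl member.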